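I start from the drawings. The hydrogen member is `N[n:9]1[n:3][cH:5][n:1][cH:4]1`, a five-membered ring with an amino group on N9. It opens to the chain `N/[N:9]=[N:3]/[CH:5]=[N+:1]=[CH-:4]`. The methyl member is `C[c:5]1[n:1][cH:4][n:9](N)[n:3]1` and opens to `C[C:5](=[N+:1]=[CH-:4])/[N:3]=[N:9]/N`. The one change is the group on C5.

Where does C5 sit? The bond that breaks is N9-C4. C5 is an end of neither atom of it. C5 is bonded to N3 on one side and to N1 on the other. In the chain N1 carries the formal positive charge and C4 the formal negative one. That puts the varied group next to the charged nitrogen of the product.

Now the blind view, from structures alone. The forecaster reasoned that the opening should run strongly against the energy and that the saddle point should look like the open chain. It reasoned that whatever steadies the chain should steady the saddle point too. The forecaster thought a methyl group on C5 would donate to the positively polarised N1 beside it. It also expected an added alkyl group on the new carbon-nitrogen double bond to help. The forecaster therefore expected the methyl member to have the lower barrier, by a small gap.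

I need a convention for energies: barriers are counted from the minimum at the reactant end of the path; unless something else is named they are given in electronic energy, in the gas phase, at ωB97M-V/def2-TZVP//B3LYP-D3(BJ)/def2-SVP. On the direction: the blind forecast that the methyl member would have the lower barrier does not hold: the barrier in electronic energy above the minimum at the reactant end of the path at ωB97M-V/def2-TZVP//B3LYP-D3(BJ)/def2-SVP in the gas phase for the methyl member, 74.5 kcal/mol, is higher than that for the hydrogen member, 73.4 kcal/mol. Stated as a difference, the barrier in electronic energy above the minimum at the reactant end of the path at ωB97M-V/def2-TZVP//B3LYP-D3(BJ)/def2-SVP in the gas phase of the methyl member lies 1.1 kcal/mol above that of the hydrogen member. The blind forecast of 1.5 kcal/mol for the gap by which the methyl member would lie below the other, both barriers taken in electronic energy above the minimum at the reactant end of the path at ωB97M-V/def2-TZVP//B3LYP-D3(BJ)/def2-SVP in the gas phase, came out 2.6 kcal/mol too large.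

Next I look at each saddle point. The reacting atoms form a ring of five atoms in both members. A word on the measure I use: bond orders are Wiberg bond orders in the IAO basis, at B3LYP-D3(BJ)/def2-SVP. The bond to ask about is N9-C4. The calculation finds that the share of its change in bond order that N9-C4 has made at the transition state of the hydrogen member, 90%, and that at the transition state of the methyl member, 90%, are about the same. As for position on the path, the transition state is late in both members.

Where does the step end? At the far minima, the reaction energy in electronic energy between the minima at the two ends of the path at ωB97M-V/def2-TZVP//B3LYP-D3(BJ)/def2-SVP in the gas phase for the hydrogen member, 71.7 kcal/mol, is lower than that for the methyl member, 72.9 kcal/mol.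

I finish with the geometry's own level. The hydrogen member has a barrier of 64.7 kcal/mol in electronic energy above the minimum at the reactant end of the path at B3LYP-D3(BJ)/def2-SVP in the gas phase for the hydrogen member. The methyl member has a barrier of 65.8 kcal/mol in electronic energy above the minimum at the reactant end of the path at B3LYP-D3(BJ)/def2-SVP in the gas phase for the methyl member.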